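What strikes the eye in `C[C:4](=[O:6])[C@@H:3](C1OCCO1)[SiH3:8]>>C/[C:4]([O:6][SiH3:8])=[CH:3]\C1OCCO1` is the silyl group: it stands on C3 on the left and on O6 on the right. The forecaster reasoned that this group would migrate within the molecule and leave a silyl enol ether behind. The step drawn here, read from left to right, is a 1,3-shift of a silyl group from carbon to oxygen. Read off the drawing, Si8-O6 forms and Si8-C3 breaks, and in the same step C3-C4 rises to a double bond and C4-O6 drops to a single bond. C3 carries the dioxolane ring and one hydrogen besides silicon, and C4 carries a methyl group.

The forecaster pictured silicon moving across a cyclic arrangement of itself, C3, C4 and O6. It pictured silicon as roughly pentacoordinate at the transition state, with the departing carbon and the arriving oxygen in apical-like positions. The forecaster argued that the new silicon-oxygen bond would be considerably stronger than the silicon-carbon bond lost, so the step should be exothermic and thermally accessible. The forecaster judged that the methyl group and the dioxolane ring would modulate this picture, and it assumed that they would leave it intact. The forecaster assumed that a bare silyl group would offer no hindrance. It concluded that the barrier should be set mainly by the cost of the cyclic arrangement and the cost of stretching the carbon-silicon bond. The forecaster expected a clearly elongated carbon-silicon bond at the saddle point, and it expected a silicon-oxygen contact that would be fairly advanced. The forecaster reasoned that the short forming bond would bias the transition state toward the product. It argued that the exothermicity would pull the other way, and it concluded that the transition state should sit near the middle of the path.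

In the calculation, the path has a single stage. The optimised reactant has Si8-C3 measuring 1.93 Å at the reactant end of the path. The saddle point carries Si8-C3 measuring 2.26 Å at the transition state, and the forecast of 2.35 Å for Si8-C3 came out 0.09 Å too long, which counts as a hit. On the oxygen side, the optimised structure has Si8-O6 measuring 1.91 Å. The forecast of 2.00 Å for Si8-O6 came out 0.09 Å too long, which counts as a hit. For comparison, the path closes with Si8-O6 measuring 1.68 Å at the product end of the path.

How is the electron distribution shared out at the saddle point? By bond order is meant the Wiberg bond order in the IAO basis, by charge the IAO charge, at B3LYP-D3(BJ)/def2-SVP. Around silicon, the calculation pairs Si8 with a charge of 0.64 e at the reactant end of the path with Si8 with a charge of 0.74 e at the transition state. The arriving oxygen pairs O6 with a charge of -0.41 e at the reactant end of the path with O6 with a charge of -0.48 e at the transition state. The two bonds to silicon show Si8-O6 with a bond order of 0.46 and Si8-C3 with a bond order of 0.41. The frame between them shows C3-C4 with a bond order of 1.32 and C4-O6 with a bond order of 1.39.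

How far have the bonds come at this point? Si8-O6 has made 57% of its change in bond order, and Si8-C3 has made 51% of its change in bond order. Over the pair, the two forming and breaking bonds have made 54% of their change in bond order on average. The blind forecast that the transition state would be central holds: the saddle point is central.

Now the energies. The level is ωB97M-V/def2-TZVP//B3LYP-D3(BJ)/def2-SVP in the gas phase and the energies are given in electronic energy, unless something else is named; a barrier is counted from the reactant at its lowest located minimum. Between the two ends of the step stands a reaction energy of -5.4 kcal/mol in electronic energy between the separate, relaxed molecules of the two sides at ωB97M-V/def2-TZVP//B3LYP-D3(BJ)/def2-SVP in the gas phase. What does a surrounding continuum do? Going from the gas phase to a conductor-like polarizable continuum model of acetonitrile at B3LYP-D3(BJ)/def2-SVP, in electronic energy, raises the barrier, counted from the reactant at its lowest located minimum, by 1.2 kcal/mol. In the other medium, going from the gas phase to a conductor-like polarizable continuum model of toluene at B3LYP-D3(BJ)/def2-SVP, in electronic energy, moves the barrier, counted from the reactant at its lowest located minimum, by 0.6 kcal/mol, which counts as about the same. As for the climb itself, the barrier in electronic energy above the reactant at its lowest located minimum in the gas phase, always with the saddle point and the minima on both sides as optimised at B3LYP-D3(BJ)/def2-SVP, comes to 30.6 kcal/mol at B3LYP-D3(BJ)/def2-SVP, 29.6 kcal/mol at B3LYP/6-31G(d), 31.7 kcal/mol at ωB97X-D/6-311+G(d,p), 31.2 kcal/mol at ωB97X-D/def2-SVP and 27.1 kcal/mol at ωB97M-V/def2-TZVP. The blind forecast of 32.0 kcal/mol for the barrier in electronic energy above the reactant at its lowest located minimum at ωB97M-V/def2-TZVP//B3LYP-D3(BJ)/def2-SVP in the gas phase came out 4.9 kcal/mol too high.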